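Let us begin with what the two paths share. Both start from the same pair of molecules, `c1ccc([C:9]#[N+:4][S-:5])cc1` and `C[C:8](c1ccoc1)=[CH2:6]`, and we write them on the board with their labels. The sulfur-bearing molecule has a chain of three atoms running from C9 through N4 to S5, and C9 carries the phenyl ring. In the other molecule, C6 is the methylene end of the double bond, and C8 carries the methyl group and the furan ring. On both paths the chain adds across that double bond: its two ends, C9 and S5, each take one alkene carbon, and C6-C8 drops to a single bond. C9-N4 is drawn triple in the reactant and double in each product. The product of each path has a five-membered ring.

The paths part on which end meets which carbon. We draw one of them: `c1ccc([C:9]#[N+:4][S-:5])cc1.C[C:8](c1ccoc1)=[CH2:6]>>C[C@@:8]1(c2ccoc2)[C:9](c2ccccc2)=[N:4][S:5][CH2:6]1`. Here C9-C8 forms and S5-C6 forms, and the carbon with the methyl group and the furan ring ends up bonded to C9; this is the substituted carbon at carbon path. We draw the other: `c1ccc([C:9]#[N+:4][S-:5])cc1.C[C:8](c1ccoc1)=[CH2:6]>>C[C@:8]1(c2ccoc2)[S:5][N:4]=[C:9](c2ccccc2)[CH2:6]1`. Here C9-C6 forms and S5-C8 forms, and that same carbon ends up bonded to sulfur; this is the substituted carbon at sulfur path.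

Each path makes two new bonds, and three questions stand open. How far have the forming bonds come at each transition state? How high is each barrier from the common zero? And where does the charge sit at each saddle point?

We take the bonds in turn, and we fix our terms for them: by bond order is meant the Wiberg bond order in the IAO basis, by charge the IAO charge, at B3LYP-D3(BJ)/def2-SVP. We look at C9-C8 and S5-C6 at their saddle point. In the calculation, the two forming bonds have made 34% of their change in bond order on average at the transition state of the substituted carbon at carbon path. Then we cross the fork to C9-C6 and S5-C8. For this pair of bonds, the two forming bonds have made 25% of their change in bond order on average at the transition state of the substituted carbon at sulfur path. As for where these saddle points lie, the transition state is early in both paths.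

Now we turn to the heights of the two saddle points. Energies are given in electronic energy at ωB97M-V/def2-TZVP//B3LYP-D3(BJ)/def2-SVP in the gas phase and a barrier is counted from the separated molecules, unless something else is named. Across the fork, going from the substituted carbon at sulfur path to the substituted carbon at carbon path lowers the barrier in electronic energy above the separated molecules at ωB97M-V/def2-TZVP//B3LYP-D3(BJ)/def2-SVP in the gas phase by 1.9 kcal/mol, from 10.9 kcal/mol to 9.0 kcal/mol. With the energies at ωB97M-V/def2-TZVP, the substituted carbon at carbon path is favoured over the substituted carbon at sulfur path, of the paths computed. The levels tried divide on this verdict, and only part of them name that same path. The geometry's own level is one to hold beside it: the barrier in electronic energy above the separated molecules at B3LYP-D3(BJ)/def2-SVP in the gas phase on the substituted carbon at sulfur path, 5.1 kcal/mol, and that on the substituted carbon at carbon path, 5.6 kcal/mol, are about the same.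

And the two products? We write their energies on the board as well: the reaction energy in electronic energy between the separate, relaxed molecules of the two sides at ωB97M-V/def2-TZVP//B3LYP-D3(BJ)/def2-SVP in the gas phase on the substituted carbon at carbon path, -47.4 kcal/mol, is higher than that on the substituted carbon at sulfur path, -49.1 kcal/mol.

Now we set the two saddle points side by side, one question at a time. How evenly do the two new bonds form on each path? In the optimised structures, the synchronicity at the transition state of the substituted carbon at carbon path, 0.86, is larger than that at the transition state of the substituted carbon at sulfur path, 0.79.

Where does the charge sit? We begin at the carbon bearing the phenyl ring, where the charge on C9 at the transition state of the substituted carbon at sulfur path, 0.11 e, and that at the transition state of the substituted carbon at carbon path, 0.11 e, are about the same. The alkene carbons come next, with a charge of -0.02 e on C8 at the transition state of the substituted carbon at carbon path and a charge of -0.28 e on C6. Across the fork, the same two atoms carry a charge of 0.05 e on C8 at the transition state of the substituted carbon at sulfur path and a charge of -0.32 e on C6. At the sulfur end of the chain, the charge on S5 at the transition state of the substituted carbon at carbon path, 0.06 e, is more positive than that at the transition state of the substituted carbon at sulfur path, 0.00 e.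

Does the charge on S5 go along with the barrier in this pair?

In this pair the lower barrier in electronic energy above the separated molecules at ωB97M-V/def2-TZVP//B3LYP-D3(BJ)/def2-SVP in the gas phase goes with the more positive charge on S5 at the transition state.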